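Bonds first, and I read them off the drawing: `FC(F)(F)/[CH:6]=[CH:9]/[CH:5]=[CH2:8].Fc1cc(F)cc(C[CH:2]=[O:4])c1>>Fc1cc(F)cc(C[C@H:2]2[CH2:8][CH:5]=[CH:9][C@H:6](C(F)(F)F)[O:4]2)c1`. Two bonds form, C8-C2 and C6-O4. Nothing breaks outright. C2-O4 drops to a single bond. C8-C5 drops to a single bond, C9-C6 drops to a single bond, and C5-C9 rises to a double bond. C8 is the methylene end of the chain. C6 is the other end and carries the trifluoromethyl group. C2 is the carbonyl carbon, and a methylene links it to the difluorophenyl ring. Now I count the new ring in the product: C2, C8, C5, C9, C6 and O4. That makes six atoms, with O4 as its one heteroatom. As drawn, from left to right, this step is a hetero-Diels-Alder reaction of a diene with a heterodienophile. The transition state is exo, and its reacting atoms form a ring of six.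

So there is one saddle point, and I want its height. How high is it? Counted from where? Does the number move when the level of theory changes and the structures stay? And where does the step end?

I need an energy now, so I pin down the terms. Energies are given in electronic energy at ωB97M-V/def2-TZVP//B3LYP-D3(BJ)/def2-SVP in the gas phase and a barrier is counted from the separated molecules, unless something else is named. I begin with the two molecules apart. The calculation finds a 25.4 kcal/mol barrier at ωB97M-V/def2-TZVP//B3LYP-D3(BJ)/def2-SVP in the gas phase, in electronic energy, above the separated molecules. I commit to that and move on.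

From the minimum at the reactant end of the path I get a 28.5 kcal/mol barrier at ωB97M-V/def2-TZVP//B3LYP-D3(BJ)/def2-SVP in the gas phase, in electronic energy, above the complex of the two partners. How far apart do the two zeros stand? Counted from the complex of the two partners the barrier in electronic energy at B3LYP-D3(BJ)/def2-SVP in the gas phase is 5.2 kcal/mol higher than counted from the separated molecules. One caution: in a basis of this size each partner borrows the other's basis functions once the two are close, which lowers the complex and the transition state by a few kcal/mol against the separated molecules (basis-set superposition).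

I leave the zero there. Next I keep the structures and swap the method. One set of structures, the saddle point and the minima on both sides as optimised at B3LYP-D3(BJ)/def2-SVP, gives a barrier in electronic energy above the separated molecules in the gas phase of 19.0 kcal/mol at B3LYP-D3(BJ)/def2-SVP, 28.7 kcal/mol at B3LYP/6-31G(d), 17.1 kcal/mol at PBE0-D3(BJ)/def2-SVP, 21.2 kcal/mol at PBE0-D3(BJ)/def2-TZVP and 25.4 kcal/mol at ωB97M-V/def2-TZVP. I take the shifts one at a time. Going from B3LYP-D3(BJ)/def2-SVP to B3LYP/6-31G(d)//B3LYP-D3(BJ)/def2-SVP, in electronic energy in the gas phase, raises the barrier, counted from the separated molecules, by 9.7 kcal/mol. Next, going from B3LYP-D3(BJ)/def2-SVP to PBE0-D3(BJ)/def2-SVP//B3LYP-D3(BJ)/def2-SVP, in electronic energy in the gas phase, lowers the barrier, counted from the separated molecules, by 1.9 kcal/mol. Last, going from B3LYP-D3(BJ)/def2-SVP to PBE0-D3(BJ)/def2-TZVP//B3LYP-D3(BJ)/def2-SVP, in electronic energy in the gas phase, raises the barrier, counted from the separated molecules, by 2.2 kcal/mol.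

Now I turn to the other end of the path, the product `Fc1cc(F)cc(C[C@H]2CC=C[C@H](C(F)(F)F)O2)c1`. The step has a reaction energy of -24.5 kcal/mol at B3LYP-D3(BJ)/def2-SVP in the gas phase, in electronic energy, between the minima at the two ends of the path. It also has a reaction energy of -26.8 kcal/mol at ωB97M-V/def2-TZVP//B3LYP-D3(BJ)/def2-SVP in the gas phase, in electronic energy, between the minima at the two ends of the path.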